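Which bonds change in the step `CC(=O)Oc1cccc(-[n:3]2[n:6][c:4](C)[o:2][c:9]2=O)c1>>CC(=O)Oc1cccc([N-:3][N+:6]#[C:4]C)c1.O=[C:9]=[O:2]`, and what barrier does the calculation give for it?

As drawn, from left to right, this step is a loss of carbon dioxide from a 1,3,4-oxadiazol-2(3H)-one to a nitrile imine.

Two bonds have to be broken, C4-O2 and N3-C9, and no bond forms between atoms that are unconnected in the reactant. The reactant is built on a five-membered ring that runs N3, N6, C4, O2, C9 and back to N3. N3 bears the aryl group, a benzene ring with an acetoxy group meta to N3. N6 has no substituent and is joined to N3 by a single bond and to C4 by a double bond. C4 bears a methyl group and stands between N6 and O2. O2 links C4 to C9, and C9 bears the exocyclic carbonyl oxygen, with N3 and O2 as its two ring neighbours. The acetoxy group, the methyl group and the benzene ring keep all their bonds as drawn. Breaking C4-O2 and N3-C9 cuts the ring in two places and divides it into two fragments: N3, N6 and C4 stay on one, O2 and C9 on the other. In the product the ring is gone. C4-N6 rises to a triple bond, so that C4 bears the methyl group and N6 a formal positive charge, while N3 bears the aryl group and a formal negative charge. C9-O2 rises to a double bond, and C9 is now the central carbon of carbon dioxide, with O2 and the former carbonyl oxygen on either side of it.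

Counted from the reactant at its lowest located minimum: electronic energies, gas phase, geometries from B3LYP-D3(BJ)/def2-SVP throughout.

-2.6 kcal/mol: by so much this step's barrier moves from B3LYP-D3(BJ)/def2-SVP, 53.3 kcal/mol, to B3LYP-D3(BJ)/def2-TZVP, 50.7 kcal/mol.

Of its class 35 steps are computed alike: for them that move has a median of -2.8 kcal/mol, and eight of ten lie between -3.3 kcal/mol and -2.5 kcal/mol: this step lies inside that span.

For a next step of this class computed alike: add the class's median to the barrier at B3LYP-D3(BJ)/def2-SVP and allow for 0.5 kcal/mol: so near the sum came to the barrier at B3LYP-D3(BJ)/def2-TZVP in eight of ten or more of these steps.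

This step's own sum, 50.5 kcal/mol, misses its barrier at B3LYP-D3(BJ)/def2-TZVP by 0.2 kcal/mol: within the allowance.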